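Reading `CCC[C:9]1=[CH:1][CH2:7][C:2](=O)[O:5][CH2:4]1` as a synthetic chemist does, I start with the ring: six members, five carbons and one oxygen. The ester group is built into it. C2 carries the carbonyl oxygen and is bonded to the ring oxygen O5, so this is a cyclic ester. On the far side of O5 stands the methylene carbon C4, which is attached to C9. C9 carries the propyl chain and is doubly bonded to C1, a carbon with one hydrogen. C1 is attached to a second methylene carbon, C7, and C7 closes the ring at C2. So each end of the ring double bond has a methylene neighbour, and each methylene is tied to one end of the ester unit: C7 to its carbon, C4 to its ring oxygen.

The step as drawn is `CCC[C:9]1=[CH:1][CH2:7][C:2](=O)[O:5][CH2:4]1>>CCC[C:9]([CH:1]=[CH2:7])=[CH2:4].O=[C:2]=[O:5]`. On the right stand two molecules: `[CH2:7]=[CH:1][C:9](=[CH2:4])CCC`, a diene that still holds the propyl chain on C9, and `O=[C:2]=[O:5]`, carbon dioxide. Now I go round the ring and compare the two sides. C7-C2 breaks and C4-O5 breaks, so the ester unit leaves as one small molecule, with C2 still holding both of its oxygens. In that molecule O5-C2 rises to a double bond. What remains is a chain of four carbons, C4, C9, C1 and C7. There C7-C1 rises to a double bond, C9-C4 rises to a double bond, and C1-C9 drops to a single bond. No new bond joins two atoms that were apart, and every one of the six ring bonds changes. What I want to know is how high a barrier stands in front of this loss of carbon dioxide.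

Each number in a solvent rests on single points at the gas-phase geometries, in electronic energy at B3LYP-D3(BJ)/def2-SVP, and is set against the gas phase; the barrier is counted from the minimum at the reactant end of the path; up to 0.5 kcal/mol counts as about the same. For this ring opening, the calculation gives a barrier of 40.1 kcal/mol in the gas phase. In the conductor-like model acetonitrile lowers the barrier by 2.3 kcal/mol and toluene lowers it by 1.1 kcal/mol. C7 and C4 end as the two methylene termini of the diene. In SMD acetonitrile lowers the barrier by 1.7 kcal/mol and toluene lowers it by 0.6 kcal/mol. For acetonitrile SMD leaves the barrier 0.6 kcal/mol above the conductor-like model's, the larger of the two gaps between the models. Charges are IAO charges. The labelled atoms are the ring atoms C1, C2, O5, C4, C9 and C7; at them C7-C2 and C4-O5 break, C7-C1, C9-C4 and O5-C2 rise to double bonds, and C1-C9 drops to a single bond. Signs aside, the labelled atoms bear about as much charge at the transition state as at the reactant end of the path. In every 100 steps computed alike whose labelled atoms bear about as much charge, signs aside, at the transition state, acetonitrile in the conductor-like model lowers the barrier in 51, raises it in 16 and leaves it about the same in 33: this step belongs to the 51 with the lower barrier; in SMD acetonitrile lowers this step's barrier.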